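What's on the page: `C1CC[S:9]C1.C=CC[CH2:3][Br:8]>>C=CC[CH2:3][S+:9]1CCCC1.[Br-:8]`. The sulfide is a five-membered ring of four carbons and one sulfur. S9 is that sulfur, and both of its neighbours are ring methylene groups. C3 is a methylene end of an open chain, and it carries Br8 and one further methylene group. The double bond starts one carbon beyond that group, at the far end of the chain. Both partners are neutral as drawn, while the right side holds a cation and an anion. The S9-C3 bond forms and the C3-Br8 bond breaks.

As drawn, from left to right, this step is a bimolecular alkylation of a sulfide by an alkyl halide to a sulfonium salt.

The forecaster reasoned that an unbranched primary carbon should keep the barrier in check. It expected the alkene to stay a spectator. The forecaster judged that bromide should leave readily. Sulfur should pair well with the carbon-bromine electrophile, the forecaster argued. The polar medium was expected to pull the barrier down. The forecaster concluded that the barrier would be typical of a primary bromide meeting a neutral sulfur nucleophile. It expected the two ions to end up below the separated neutral molecules.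

Convention before any energy: energies are given in electronic energy at ωB97M-V/def2-TZVP//B3LYP-D3(BJ)/ma-def2-SVP (with p functions on hydrogen) in a conductor-like polarizable continuum model of acetonitrile, unless something else is named, and a barrier is counted from the separated molecules; the geometries were optimised in that medium too.

For the saddle point itself, the calculation gives a 17.4 kcal/mol barrier in electronic energy above the separated molecules at ωB97M-V/def2-TZVP//B3LYP-D3(BJ)/ma-def2-SVP (with p functions on hydrogen) in a conductor-like polarizable continuum model of acetonitrile. The blind forecast of 23.0 kcal/mol for the barrier in electronic energy above the separated molecules at ωB97M-V/def2-TZVP//B3LYP-D3(BJ)/ma-def2-SVP (with p functions on hydrogen) in a conductor-like polarizable continuum model of acetonitrile lies 5.6 kcal/mol over the calculated value.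

That bare value is only the starting rung, so walk through the kinds of energy one at a time. Next comes zero-point energy, with a 17.5 kcal/mol barrier in electronic energy with zero-point energy above the separated molecules at ωB97M-V/def2-TZVP//B3LYP-D3(BJ)/ma-def2-SVP (with p functions on hydrogen) in a conductor-like polarizable continuum model of acetonitrile. Enthalpy brings a 17.9 kcal/mol barrier in enthalpy above the separated molecules at ωB97M-V/def2-TZVP//B3LYP-D3(BJ)/ma-def2-SVP (with p functions on hydrogen) in a conductor-like polarizable continuum model of acetonitrile. The free energy stands as a 27.8 kcal/mol barrier in free energy (harmonic, 1 atm) above the separated molecules at ωB97M-V/def2-TZVP//B3LYP-D3(BJ)/ma-def2-SVP (with p functions on hydrogen) in a conductor-like polarizable continuum model of acetonitrile. Checked on the geometry's own level, going from electronic energy to free energy (harmonic, 1 atm) at B3LYP-D3(BJ)/ma-def2-SVP (with p functions on hydrogen) in a conductor-like polarizable continuum model of acetonitrile raises the barrier, counted from the separated molecules, by 10.4 kcal/mol.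

Grimme's treatment of low modes gives each vibration an entropy between that of a harmonic oscillator and that of a free rotor, closer to the rotor the softer the vibration, while zero-point energy and enthalpy stay harmonic. With that treatment the calculation arrives at a 29.4 kcal/mol barrier in free energy (low modes after Grimme, 1 atm) above the separated molecules at ωB97M-V/def2-TZVP//B3LYP-D3(BJ)/ma-def2-SVP (with p functions on hydrogen) in a conductor-like polarizable continuum model of acetonitrile.

The standard state is the remaining choice for the free energy. The harmonic treatment then has a 25.9 kcal/mol barrier in free energy (harmonic, 1 M) above the separated molecules at ωB97M-V/def2-TZVP//B3LYP-D3(BJ)/ma-def2-SVP (with p functions on hydrogen) in a conductor-like polarizable continuum model of acetonitrile. The low-mode treatment has a 27.5 kcal/mol barrier in free energy (low modes after Grimme, 1 M) above the separated molecules at ωB97M-V/def2-TZVP//B3LYP-D3(BJ)/ma-def2-SVP (with p functions on hydrogen) in a conductor-like polarizable continuum model of acetonitrile.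

Now the level of theory, on unchanged geometries. Keeping the structures of the saddle point and of the minima on both sides as B3LYP-D3(BJ)/ma-def2-SVP (with p functions on hydrogen) gave them, the barrier in electronic energy above the separated molecules in a conductor-like polarizable continuum model of acetonitrile is 10.8 kcal/mol at B3LYP-D3(BJ)/ma-def2-SVP (with p functions on hydrogen), 11.3 kcal/mol at B3LYP-D3(BJ)/def2-TZVP, 17.7 kcal/mol at M06-2X/def2-TZVP, 18.1 kcal/mol at ωB97X-D/def2-TZVP and 17.4 kcal/mol at ωB97M-V/def2-TZVP.

Last question for these notes: where does the step lead? The step has a reaction energy of -8.0 kcal/mol in electronic energy between the separate, relaxed molecules of the two sides at ωB97M-V/def2-TZVP//B3LYP-D3(BJ)/ma-def2-SVP (with p functions on hydrogen) in a conductor-like polarizable continuum model of acetonitrile. The blind forecast of -4.0 kcal/mol for the reaction energy in electronic energy between the separate, relaxed molecules of the two sides at ωB97M-V/def2-TZVP//B3LYP-D3(BJ)/ma-def2-SVP (with p functions on hydrogen) in a conductor-like polarizable continuum model of acetonitrile lies 4.0 kcal/mol over the calculated value. The path shows a reaction energy of -10.5 kcal/mol in electronic energy between the minima at the two ends of the path at ωB97M-V/def2-TZVP//B3LYP-D3(BJ)/ma-def2-SVP (with p functions on hydrogen) in a conductor-like polarizable continuum model of acetonitrile. The calculation also has a reaction energy of -10.3 kcal/mol in electronic energy between the minima at the two ends of the path at B3LYP-D3(BJ)/ma-def2-SVP (with p functions on hydrogen) in a conductor-like polarizable continuum model of acetonitrile.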